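`COC(=O)[C:7]1=[CH:4][C@@H:2]2[C@H](OC(C)=O)C[C@H:1]1[O:5][C:3]2=O`

Which bonds have to be made and broken among C1, C2, C3 and O5? Read them off the labels in `COC(=O)[C:7]1=[CH:4][C@@H:2]2[C@H](OC(C)=O)C[C@H:1]1[O:5][C:3]2=O>>COC(=O)[C:7]1=[CH:1]C[C@@H](OC(C)=O)[CH:2]=[CH:4]1.O=[C:3]=[O:5]`. The step drawn here, read from left to right, is a retro-Diels-Alder loss of carbon dioxide from the bicyclic adduct of a 2-pyrone and an alkene.

Now take the left-hand side atom by atom. Its carbon ring has six members. Walk round it and you meet C7, C4, C2, a carbon bearing an acetoxy group, a methylene carbon and C1, and C1 closes back onto C7. C7 and C4 share the ring's double bond. C1 and C2 are the bridgeheads: each holds one hydrogen, and a bridge of two atoms spans them. What is that bridge? It is O5 and C3, with O5 on C1 and C3 on C2, and C3 also carries a doubly bonded oxygen. The bridge is therefore a cyclic ester inside the bicycle.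

What has to go? C2-C3 breaks, and C1-O5 breaks. That cuts the bridge out at both of its ends, and you will find no pair of separate atoms joined by a new bond. What becomes of the atoms set free? O5-C3 rises to a double bond, and the bridge leaves as `O=[C:3]=[O:5]`, with C3 between its two oxygens. In the carbon ring, C2-C4 rises to a double bond. C7-C1 rises to a double bond. C4-C7 drops to a single bond. What remains is `COC(=O)C1=CC[C@@H](OC(C)=O)C=C1`, a ring with two carbon-carbon double bonds.

What does this step bear at the reacting atoms? C7 bears the methyl ester group, on both sides of the arrow, and it stands in a double bond on both sides as well. C4 holds one hydrogen and no other group. C2 has the acetoxy-bearing carbon as its neighbour, and C1 has the methylene carbon as its neighbour. You can see that the acetoxy group stands one atom away from C2, on a carbon that keeps its hydrogen in the product.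

One of the breaking bonds, C2-C3, joins carbon to carbon, and the other, C1-O5, joins carbon to oxygen. How far along have they come at the saddle point, and where does that place this step among its like?

A bond's progress is the share made of its change in Wiberg bond order from end to end of the path; the energies, electronic, in the gas phase, at B3LYP-D3(BJ)/def2-SVP, count from the minimum at the reactant end of the path. The step has a barrier of 31.6 kcal/mol and a reaction energy of -8.9 kcal/mol. At the saddle point C2-C3 measures 1.83 Å (bond order 0.55) and C1-O5 measures 2.15 Å (bond order 0.28). On the mean the two breaking bonds have come 55% of their way at the saddle point; the 246 steps of its class computed alike show a median of 54%, eight of ten between 53% and 55%: this step lies at the upper edge of that span, within a point of its end. Cut in two at their median reaction energy, -9.5 kcal/mol, these steps stand so: the more downhill half has its saddle points at a median of 54%, the other half at 54%: within a point of each other: in this class the two halves do not part; this step is of the less downhill half. Its class beside two others computed alike, in the order of their median reaction energies; each gives that median and the median of how far the bonds have come at the saddle points: 63 steps of the kind a 1,3-dipolar cycloaddition of a nitrile imine to a nitrile: -79.2 kcal/mol, 17%; this step's own class, 246 steps: -9.5 kcal/mol, 54%; 70 steps of the kind a sulfoxide syn elimination: +1.4 kcal/mol, 50%. Over the steps of this step's class the bond in C2-C3's place is the further along at the saddle point in 0 of every 100, the one in C1-O5's place in 100; in 0 the two are level or no call can be made; in this step C1-O5 is the further along. In this step's class the bonds have come within one point of the class's median in eight of ten or more of the steps: so much to allow for on a next step of the class. At the more reliable ωB97M-V/def2-TZVP the median reaction energy for the sulfoxide syn elimination would be about +10 kcal/mol in place of +1.4 kcal/mol.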